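In `CC[CH:2]([OH:7])[CH2:1]C.[O:8]=[NH:6]>>CC[CH:2]=[O:7].C[CH2:1][NH:6][OH:8]` two bonds have to be made, N6-C1 and O8-H7, and two have to be broken, C1-C2 and H7-O7. C2-O7 rises to a double bond, and N6-O8 drops to a single bond. In the alcohol `CC[CH:2]([OH:7])[CH2:1]C`, C2 carries O7 with its hydrogen H7, and C1 is the neighbouring methylene carbon, which bears a methyl group. In the partner `[NH:6]=[O:8]`, N6 is doubly bonded to O8. On the product side, C2 and O7 end up in `CC[CH:2]=[O:7]`, while `C[CH2:1][NH:6][OH:8]` holds C1 on N6 and the former H7 on O8.

At the saddle point the reacting atoms form a ring of six atoms: C1, C2, O7, H7, O8 and N6. That saddle point and the minima on both sides were optimised at B3LYP-D3(BJ)/def2-SVP, and every other level in this discussion is a single point on those geometries. The discussion therefore concerns this one saddle point and these four levels. How high is the barrier at each of them? What does the reaction energy come to? How far does each single point stand from the geometry's own level?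

Energies are given in electronic energy at B3LYP-D3(BJ)/def2-SVP in the gas phase, unless something else is named, and a barrier is counted from the separated molecules. The geometry's own level serves as the reference, with a 49.4 kcal/mol barrier in electronic energy above the separated molecules at B3LYP-D3(BJ)/def2-SVP in the gas phase. The first single point returns a 55.3 kcal/mol barrier in electronic energy above the separated molecules at B3LYP/def2-SVP//B3LYP-D3(BJ)/def2-SVP in the gas phase. A second single point yields a 61.1 kcal/mol barrier in electronic energy above the separated molecules at M06-2X/def2-TZVP//B3LYP-D3(BJ)/def2-SVP in the gas phase. For the third, the calculation has a 62.9 kcal/mol barrier in electronic energy above the separated molecules at ωB97M-V/def2-TZVP//B3LYP-D3(BJ)/def2-SVP in the gas phase.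

Now the reaction energies, taken in the same order of levels. The reference entry is a reaction energy in electronic energy between the separate, relaxed molecules of the two sides at B3LYP-D3(BJ)/def2-SVP in the gas phase that comes to -18.1 kcal/mol. The first single point returns a reaction energy in electronic energy between the separate, relaxed molecules of the two sides at B3LYP/def2-SVP//B3LYP-D3(BJ)/def2-SVP in the gas phase that comes to -19.9 kcal/mol. The second yields a reaction energy in electronic energy between the separate, relaxed molecules of the two sides at M06-2X/def2-TZVP//B3LYP-D3(BJ)/def2-SVP in the gas phase that comes to -18.0 kcal/mol. For the third, the calculation has a reaction energy in electronic energy between the separate, relaxed molecules of the two sides at ωB97M-V/def2-TZVP//B3LYP-D3(BJ)/def2-SVP in the gas phase that comes to -16.9 kcal/mol.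

The barriers can now be set against the reference, one single point at a time. For the first, going from B3LYP-D3(BJ)/def2-SVP to B3LYP/def2-SVP//B3LYP-D3(BJ)/def2-SVP, in electronic energy in the gas phase, raises the barrier, counted from the separated molecules, by 5.9 kcal/mol. For the second, going from B3LYP-D3(BJ)/def2-SVP to M06-2X/def2-TZVP//B3LYP-D3(BJ)/def2-SVP, in electronic energy in the gas phase, raises the barrier, counted from the separated molecules, by 11.6 kcal/mol. For the third, going from B3LYP-D3(BJ)/def2-SVP to ωB97M-V/def2-TZVP//B3LYP-D3(BJ)/def2-SVP, in electronic energy in the gas phase, raises the barrier, counted from the separated molecules, by 13.5 kcal/mol.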